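For the step `CC[S@@:7](=O)CC#N.Clc1ccc([C:3](=[O:9])[O:5][OH:6])cc1>>CC[S@@:7](=O)(CC#N)=[O:6].Clc1ccc([C:3]([OH:9])=[O:5])cc1`, how high is the barrier at each level of theory when one set of geometries serves them all?

S7-O6 and H6-O9 have to form, while O6-H6 and O6-O5 have to break. In the same step, C3-O9 drops to a single bond and O5-C3 rises to a double bond. Atom O6 thus passes from the peroxy group of the acid to the sulfur S7, and H6 passes to O9. The step drawn here, read from left to right, is an oxidation of a sulfoxide to a sulfone by a peracid.

The saddle point and the minima on both sides were optimised at B3LYP-D3(BJ)/def2-SVP in the gas phase, and every other level here is a single point on those geometries. How high does the saddle point stand at the level of the optimisation, and how high at each single point? Unless something else is named, an energy here is an electronic energy at B3LYP-D3(BJ)/def2-SVP in the gas phase, and a barrier is counted from the separated molecules. For the optimised saddle point itself, the calculation gives a barrier in electronic energy above the separated molecules at B3LYP-D3(BJ)/def2-SVP in the gas phase that comes to 7.5 kcal/mol. The first single point yields a barrier in electronic energy above the separated molecules at B3LYP/6-31G(d)//B3LYP-D3(BJ)/def2-SVP in the gas phase that comes to 11.0 kcal/mol. Next comes a barrier in electronic energy above the separated molecules at PBE0-D3(BJ)/def2-SVP//B3LYP-D3(BJ)/def2-SVP in the gas phase that comes to 10.8 kcal/mol. The third single point yields a barrier in electronic energy above the separated molecules at ωB97X-D/6-311+G(d,p)//B3LYP-D3(BJ)/def2-SVP in the gas phase that comes to 17.4 kcal/mol. Its partner with the other basis set yields a barrier in electronic energy above the separated molecules at ωB97X-D/def2-TZVP//B3LYP-D3(BJ)/def2-SVP in the gas phase that comes to 18.5 kcal/mol. The final single point yields a barrier in electronic energy above the separated molecules at ωB97M-V/def2-TZVP//B3LYP-D3(BJ)/def2-SVP in the gas phase that comes to 19.1 kcal/mol.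

Now the reaction energies, starting from the level of the optimisation. There the step has a reaction energy in electronic energy between the separate, relaxed molecules of the two sides at B3LYP-D3(BJ)/def2-SVP in the gas phase that comes to -52.1 kcal/mol. The first single point yields a reaction energy in electronic energy between the separate, relaxed molecules of the two sides at B3LYP/6-31G(d)//B3LYP-D3(BJ)/def2-SVP in the gas phase that comes to -53.1 kcal/mol. Next comes a reaction energy in electronic energy between the separate, relaxed molecules of the two sides at PBE0-D3(BJ)/def2-SVP//B3LYP-D3(BJ)/def2-SVP in the gas phase that comes to -56.3 kcal/mol. The third single point yields a reaction energy in electronic energy between the separate, relaxed molecules of the two sides at ωB97X-D/6-311+G(d,p)//B3LYP-D3(BJ)/def2-SVP in the gas phase that comes to -57.0 kcal/mol. Its partner with the other basis set yields a reaction energy in electronic energy between the separate, relaxed molecules of the two sides at ωB97X-D/def2-TZVP//B3LYP-D3(BJ)/def2-SVP in the gas phase that comes to -71.4 kcal/mol. The final single point yields a reaction energy in electronic energy between the separate, relaxed molecules of the two sides at ωB97M-V/def2-TZVP//B3LYP-D3(BJ)/def2-SVP in the gas phase that comes to -70.1 kcal/mol.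

How far does each single point stand from the level of the optimisation, for this one barrier? Taking the levels in the same order, set against B3LYP-D3(BJ)/def2-SVP, B3LYP/6-31G(d)//B3LYP-D3(BJ)/def2-SVP raises the barrier, counted from the separated molecules, by 3.5 kcal/mol, both in electronic energy in the gas phase. Next, set against B3LYP-D3(BJ)/def2-SVP, PBE0-D3(BJ)/def2-SVP//B3LYP-D3(BJ)/def2-SVP raises the barrier, counted from the separated molecules, by 3.3 kcal/mol, both in electronic energy in the gas phase. For the third single point, set against B3LYP-D3(BJ)/def2-SVP, ωB97X-D/6-311+G(d,p)//B3LYP-D3(BJ)/def2-SVP raises the barrier, counted from the separated molecules, by 9.9 kcal/mol, both in electronic energy in the gas phase. With the other basis set, set against B3LYP-D3(BJ)/def2-SVP, ωB97X-D/def2-TZVP//B3LYP-D3(BJ)/def2-SVP raises the barrier, counted from the separated molecules, by 11.0 kcal/mol, both in electronic energy in the gas phase. Finally, set against B3LYP-D3(BJ)/def2-SVP, ωB97M-V/def2-TZVP//B3LYP-D3(BJ)/def2-SVP raises the barrier, counted from the separated molecules, by 11.6 kcal/mol, both in electronic energy in the gas phase.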